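The ring in which the bonds change has five atoms, three from the azide `CC(C)(C)[N:7]=[N+:3]=[N-:6]` and two from the alkyne `FC(F)C[C:8]#[CH:4]`. In the azide, N7 carries the tert-butyl group, N3 stands in the middle and N6 is the free end. In the alkyne, C8 carries the difluoroethyl side chain and C4 carries the hydrogen. Anyone who draws this pair on a notepad sees the fork at once: the azide has two ends, the triple bond has two ends, and they can be paired in two ways. A chemist who wants one of the two rings asks about this fork before anything else.

One way is drawn as `CC(C)(C)[N:7]=[N+:3]=[N-:6].FC(F)C[C:8]#[CH:4]>>CC(C)(C)[n:7]1[n:3][n:6][cH:4][c:8]1CC(F)F`. Here N7-C8 and N6-C4 form, and the product `CC(C)(C)n1nncc1CC(F)F` has the tert-butyl group and the side chain on neighbouring ring atoms. I will call this the substituted carbon at substituted nitrogen path. The other way is drawn as `CC(C)(C)[N:7]=[N+:3]=[N-:6].FC(F)C[C:8]#[CH:4]>>CC(C)(C)[n:7]1[n:3][n:6][c:8](CC(F)F)[cH:4]1`. Here N7-C4 and N6-C8 form, and the product `CC(C)(C)[n:7]1[cH:4][c:8](CC(F)F)[n:6][n:3]1` has C4, with its hydrogen, standing between N7 and C8. This one is the substituted carbon at terminal nitrogen path. Two bonds form on each path, and no bond is drawn as breaking. Whichever way the ring closes, N7, N3 and N6 stay linked in a row and C8 stays bonded to C4. The two paths differ only in which end meets which.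

By bond order is meant the Wiberg bond order in the IAO basis, at B3LYP-D3(BJ)/def2-SVP. With that settled, the questions are plain. How far have the new bonds come when each path reaches its transition state? Are the two new bonds of a path equally far along? How high is each barrier? And how do the two finished rings compare in energy?

Take the substituted carbon at substituted nitrogen path: N7-C8 has covered 21% of the way to its product bond order at the transition state of the substituted carbon at substituted nitrogen path, and N6-C4 has covered 26% of the way to its product bond order. The substituted carbon at terminal nitrogen path comes next: N7-C4 has covered 22% of the way to its product bond order at the transition state of the substituted carbon at terminal nitrogen path, and N6-C8 has covered 22% of the way to its product bond order.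

Now the height of each barrier. The setting, unless another is named: electronic energy, ωB97M-V/def2-TZVP//B3LYP-D3(BJ)/def2-SVP, the gas phase; a barrier is measured from the separated molecules. In the calculation, going from the substituted carbon at substituted nitrogen path to the substituted carbon at terminal nitrogen path lowers the barrier in electronic energy above the separated molecules at ωB97M-V/def2-TZVP//B3LYP-D3(BJ)/def2-SVP in the gas phase by 1.4 kcal/mol, from 20.7 kcal/mol to 19.3 kcal/mol. On these barriers, the substituted carbon at terminal nitrogen path is favoured over the substituted carbon at substituted nitrogen path, of the paths computed.

What separates the two transition states? Start with the amount of bond making at each: the mean share of their change in bond order that the two forming bonds have made at the transition state of the substituted carbon at substituted nitrogen path, 23%, and that at the transition state of the substituted carbon at terminal nitrogen path, 22%, are about the same. Then the balance between the two new bonds of each path. For the one pairing, N7-C4 and N6-C8 are about equally far along at the transition state of the substituted carbon at terminal nitrogen path. Setting the paths side by side on this balance, the synchronicity at the transition state of the substituted carbon at terminal nitrogen path, 0.98, is larger than that at the transition state of the substituted carbon at substituted nitrogen path, 0.89. Where does each transition state stand on the way from the starting pair to the ring? The transition state is early in both paths.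

The finished rings are the next thing to look at, the two products drawn above. For these two rings, the reaction energy in electronic energy between the separate, relaxed molecules of the two sides at ωB97M-V/def2-TZVP//B3LYP-D3(BJ)/def2-SVP in the gas phase on the substituted carbon at terminal nitrogen path, -76.2 kcal/mol, is lower than that on the substituted carbon at substituted nitrogen path, -70.5 kcal/mol. A second look at the two barriers comes from the geometry step of the calculation: the barrier in electronic energy above the separated molecules at B3LYP-D3(BJ)/def2-SVP in the gas phase on the substituted carbon at substituted nitrogen path, 14.8 kcal/mol, is higher than that on the substituted carbon at terminal nitrogen path, 13.5 kcal/mol.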